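Two adjacent carbonyl groups and a nitrogen bearing a methyl group stand at the reacting atoms of the step drawn as `C[N:9]1[C:6](=[O:1])[C:2](=[O:8])[CH:10]=[C:5]1c1ccc(-c2ccco2)cc1>>C/[N:9]=[C:5](\c1ccc(-c2ccco2)cc1)[CH:10]=[C:2]=[O:8].[C-:6]#[O+:1]`. As drawn, from left to right, this step is a loss of carbon monoxide from a pyrrole-2,3-dione to an imidoylketene.

The five-membered ring of the reactant is made up of N9, C6, C2, C10 and C5. N9 carries the methyl group and is bonded to C6 and C5. C6 is a carbonyl carbon, double-bonded to O1, and it stands between N9 and C2. C2 is the second carbonyl carbon, double-bonded to O8, and its other ring neighbour is C10. C10 carries one hydrogen and is joined to C5 by a double bond. C5 carries the aryl group, a benzene ring with a furan ring at the position opposite C5.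

Two bonds break, N9-C6 and C6-C2, and both belong to C6. That carbon leaves the ring with O1 as carbon monoxide, drawn with a triple bond, a negative formal charge on C6 and a positive formal charge on O1. N9-C5 rises to a double bond, which makes C5 the imine carbon of the open-chain product. C10-C5 drops to a single bond. C2-C10 rises to a double bond, and C10, C2 and O8 then form the ketene unit attached to C5.

As its zero a barrier has the reactant at its lowest located minimum; no structure was relaxed in a solvent model: each such model acts on the gas-phase geometries as they are; all barriers rest on electronic energies from B3LYP-D3(BJ)/def2-SVP. This step has a barrier of 45.8 kcal/mol in the gas phase and one of 51.3 kcal/mol in a conductor-like polarizable continuum model of acetonitrile, a shift of +5.5 kcal/mol with the change of medium. Across the 245 steps counted in this class, the shifts centre on a median of +5.1 kcal/mol, with eight of ten inside +4.0 kcal/mol to +6.0 kcal/mol; this step, itself counted, lies within that span. If a further step of this class is in question, the barrier in the gas phase plus 5.1 kcal/mol serves as the estimate of the one in the conductor-like model of acetonitrile; the margin on that is 1.1 kcal/mol, the span's greatest distance from the median; the margin takes up the spread of the shift: how near a continuum model comes to a real solvent is another matter. For the step at hand, 45.8 kcal/mol plus 5.1 kcal/mol gives 50.9 kcal/mol, beside 51.3 kcal/mol computed in the conductor-like model of acetonitrile; the two lie 0.4 kcal/mol apart, inside the margin; without the 5.1 kcal/mol of the rule the gap is 5.5 kcal/mol.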